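`COC(=O)O[C@@H:4](C)[C:7](=O)[CH:2]=[N+:5]=[N-:6]`

On C4 of the reactant sit a methyl group, a hydrogen and the oxygen of a methyl carbonate group, which makes C4 a stereocentre; C4 is also bonded to the carbonyl carbon C7, whose other neighbour is the diazo carbon C2, which carries one hydrogen and the chain of N5 and N6: `COC(=O)O[C@@H:4](C)[C:7](=O)[CH:2]=[N+:5]=[N-:6]>>COC(=O)O[C@@H:4](C)[CH:2]=[C:7]=O.[N:5]#[N:6]`. The step drawn here, read from left to right, is a Wolff rearrangement. The reactant is a diazo ketone, drawn with a formal positive charge on N5 and a formal negative charge on N6. The products are two molecules: a ketene, in which C2 is bonded to C4 and to C7, with the oxygen on C7, and molecular nitrogen, made up of N5 and N6. Neither product carries a formal charge. C2-N5 breaks, and N5 leaves with N6. C4 passes from C7 to C2: C4-C7 breaks and the new bond C4-C2 forms. C7-C2 rises to a double bond, and N5-N6 rises to a triple bond. Barriers are heights above the reactant at its lowest located minimum; barriers are told in electronic energy, at B3LYP-D3(BJ)/def2-SVP; a solvent model enters by single points alone, on the geometries optimised in the gas phase. The barrier of this step is 44.5 kcal/mol in a conductor-like polarizable continuum model of acetonitrile, 45.0 kcal/mol in the SMD (solvation model based on density) continuum model of acetonitrile, a shift of +0.5 kcal/mol with the change of model. Taking the 110 counted steps of the class together, the shifts centre on a median of +0.6 kcal/mol, with eight of ten inside +0.3 kcal/mol to +0.8 kcal/mol; this step, itself counted, lies within that span. For a further step that belongs to this class, the class's rule gives that step's barrier in the SMD model of acetonitrile as the one in the conductor-like model of acetonitrile plus 0.6 kcal/mol, plus or minus 0.3 kcal/mol (so far does the span reach from its median); the margin is on the shift alone, not on how true either model is. Taking this step as the case, 44.5 kcal/mol plus 0.6 kcal/mol is 45.1 kcal/mol, and the calculation in the SMD model of acetonitrile has 45.0 kcal/mol; the two lie 0.1 kcal/mol apart, inside the margin; with nothing added the gap would be 0.5 kcal/mol. On the same geometries the more reliable ωB97M-V/def2-TZVP puts this step's gas-phase barrier 8.5 kcal/mol lower than B3LYP-D3(BJ)/def2-SVP does.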